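`C[S@+:3]([CH2-:8])[CH2:5][CH2:6]c1ccccc1F`

The bonds to be made and broken are H6-C8, which forms, and H6-C6 and C5-S3, which break, in `C[S@+:3]([CH2-:8])[CH2:5][CH2:6]c1ccccc1F>>C[S:3][CH3:8].Fc1ccccc1[CH:6]=[CH2:5]`. The step drawn here, read from left to right, is an alpha',beta elimination of a free sulfonium ylide over five centres, the ylide carbon taking the beta hydrogen, giving an alkene and a sulfide. The reactant, `[CH2-:8][S@@+:3](C)[CH2:5][CH2:6]c1ccccc1F`, has S3 with a formal positive charge and three carbons attached: a methyl group, C8 and C5. C8 is a methylene carbon with a formal negative charge, bonded to S3 and two hydrogens. C5 is a methylene carbon joining S3 to C6. C6 is a methylene carbon too, carrying H6, another hydrogen and a benzene ring. That ring has a fluorine ortho to the carbon that holds C6. S3 is a stereocentre, drawn with a definite configuration. H6 passes from C6 to C8, and C8 becomes a methyl group on S3 in the product `C[S:3][CH3:8]`, dimethyl sulfide. C5 leaves S3, and C6-C5 rises to a double bond in `C=Cc1ccccc1F`, the styrene with its fluorine ortho to the vinyl group. Both products are neutral as drawn. Each barrier stands above the reactant at its lowest located minimum; all barriers rest on electronic energies from B3LYP-D3(BJ)/def2-SVP; every structure stays as optimised in the gas phase; a solvent model changes the energy alone. This step's barrier is 8.9 kcal/mol in the gas phase and 10.4 kcal/mol in a conductor-like polarizable continuum model of acetonitrile: the change of medium shifts the barrier by +1.5 kcal/mol. With 62 steps of this class counted, eight of ten shifts lie from +0.3 kcal/mol to +2.2 kcal/mol, around a median of +1.2 kcal/mol; this step, itself counted, lies within that span. Should a further step of the class come up, to get the barrier in the conductor-like model of acetonitrile, add 1.2 kcal/mol to the one in the gas phase, the margin being 1.0 kcal/mol, the farthest that the span runs from its median; such a margin leaves the continuum model's own error aside; at 1.0 kcal/mol the margin is over half of the median's 1.2 kcal/mol: the rule says which way the barrier shifts rather than how far. This step's barrier by the rule is 8.9 kcal/mol plus 1.2 kcal/mol, which is 10.1 kcal/mol, beside 10.4 kcal/mol computed in the conductor-like model of acetonitrile; the two lie 0.3 kcal/mol apart, inside the margin; with nothing added the gap would be 1.5 kcal/mol. With the geometries unchanged, a better level, ωB97M-V/def2-TZVP, gives this step a gas-phase barrier of 16.1 kcal/mol.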